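In `FC(F)(F)c1cccc(/[CH:8]=[CH:4]/[CH2:1][N:2]=[N+:7]=[N-:9])c1>>FC(F)(F)c1cccc([C@@H:8]([N:9]=[N+:7]=[N-:2])[CH:4]=[CH2:1])c1` the bond to be made is N9-C8 and the bond to be broken is N2-C1. As drawn, from left to right, this step is a [3,3]-sigmatropic shift of an allylic azide (Winstein rearrangement). The reactant is an allylic azide with a benzene ring on the far end of its allyl unit. C1 is a methylene carbon, bonded to N2 of the azide group and to C4. C4 carries one hydrogen and is double-bonded to C8, which carries one hydrogen and the benzene ring. The alkene is drawn trans, with C1 and the benzene ring on opposite sides of it. The azide group is a chain of three nitrogens: N2 bears C1, the central N7 carries a formal positive charge, and the terminal N9 carries a formal negative charge. The benzene ring has two substituents in a meta relationship, the alkenyl chain and a trifluoromethyl group; the trifluoromethyl group lies outside the labelled atoms. These atoms form one open chain, running N9, N7, N2, C1, C4, C8. Between the two ends of this chain N9-C8 forms, and in its middle N2-C1 breaks. In the same step C4-C8 drops to a single bond and C1-C4 rises to a double bond. N9-N7 and N7-N2 are drawn as double bonds on both sides of the arrow. In the product, C8 is a stereocentre bearing the azide group through N9, the benzene ring and one hydrogen. C4 and C1 make up a terminal vinyl group, N9 is formally neutral, and the terminal N2 now carries the formal negative charge. Gas phase, electronic energies, barriers from the reactant at its lowest located minimum; the geometries come from B3LYP-D3(BJ)/def2-SVP. From B3LYP-D3(BJ)/def2-SVP to ωB97M-V/def2-TZVP this step's barrier goes from 25.6 kcal/mol to 28.1 kcal/mol: by +2.5 kcal/mol. Over 54 steps of the class, computed alike, that change has a median of +2.5 kcal/mol; its middle eight tenths run from +2.2 kcal/mol to +3.3 kcal/mol: this step lies inside that span. The barrier at B3LYP-D3(BJ)/def2-SVP with the class's median added came within 0.8 kcal/mol of the barrier at ωB97M-V/def2-TZVP in eight of ten or more of these steps: allow for as much on a next step of the class. For this step too the sum came within the allowance: 28.1 kcal/mol, 0.0 kcal/mol from its barrier at ωB97M-V/def2-TZVP; taken as it is, the barrier at B3LYP-D3(BJ)/def2-SVP misses that at ωB97M-V/def2-TZVP by 2.5 kcal/mol; this step is itself among the 54 steps counted.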